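Notes to self on `COC(OC)[C:9]1=[CH:2][CH:7]=[CH:6]C[CH2:3]1>>COC(OC)[C:9]1=[CH:3]C[CH2:6][CH:7]=[CH:2]1`. Start from the drawing. The ring is six-membered, with a dimethoxymethyl group on C9. C9 is joined to C2 on one side and to C3 on the other. C3 is the saturated carbon that carries H3. C2 leads on to C7 and C7 to C6, and one further methylene closes the ring between C6 and C3. Reading across the arrow: H3-C3 breaks and H3-C6 forms. C3-C9 rises to a double bond and so does C2-C7, whereas C9-C2 drops to a single bond and C7-C6 drops to a single bond too. The acetal carbon itself keeps all its bonds.

What would one say without a computer? The forecaster pictured one pericyclic hydrogen shift with H3 shared between C3 and C6. It reasoned that the ring should keep these two carbons at roughly the right distance, but it thought that passing a hydrogen between two carbons would be intrinsically costly. The forecaster judged the acetal group to be a spectator that should give the saddle point no conjugative help. For the reaction energy, the forecaster reasoned that both dienes carry the same pattern of substituted double bonds, so it expected a value close to zero. It thought the product might be slightly better off because the substituent would end up on an internal diene carbon.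

Convention for the energies: what follows is electronic energy at ωB97M-V/def2-TZVP on geometries from B3LYP-D3(BJ)/def2-SVP in the gas phase wherever nothing else is named, with each barrier counted from the reactant at its lowest located minimum. For this shift the calculation gives a barrier of 44.6 kcal/mol in electronic energy above the reactant at its lowest located minimum at ωB97M-V/def2-TZVP//B3LYP-D3(BJ)/def2-SVP in the gas phase. The blind forecast of 37.0 kcal/mol for the barrier in electronic energy above the reactant at its lowest located minimum at ωB97M-V/def2-TZVP//B3LYP-D3(BJ)/def2-SVP in the gas phase was 7.6 kcal/mol too low. The two dienes are separated by a reaction energy in electronic energy between the separate, relaxed molecules of the two sides at ωB97M-V/def2-TZVP//B3LYP-D3(BJ)/def2-SVP in the gas phase that comes to -0.4 kcal/mol. On that energy balance, the blind forecast of -1.0 kcal/mol for the reaction energy in electronic energy between the separate, relaxed molecules of the two sides at ωB97M-V/def2-TZVP//B3LYP-D3(BJ)/def2-SVP in the gas phase was 0.6 kcal/mol too low, which counts as a hit.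

Now the starting point of the count. Taking the path's own end as zero, one gets a barrier of 43.8 kcal/mol in electronic energy above the minimum at the reactant end of the path at ωB97M-V/def2-TZVP//B3LYP-D3(BJ)/def2-SVP in the gas phase.

Then the level of theory, same geometries throughout: with the saddle point and the minima on both sides kept as optimised at B3LYP-D3(BJ)/def2-SVP, the barrier in electronic energy above the reactant at its lowest located minimum in the gas phase comes to 43.0 kcal/mol at B3LYP-D3(BJ)/def2-SVP, 44.3 kcal/mol at M06-2X/def2-TZVP, 41.9 kcal/mol at PBE0-D3(BJ)/def2-TZVP, 45.6 kcal/mol at ωB97X-D/def2-TZVP and 44.6 kcal/mol at ωB97M-V/def2-TZVP. Against the geometry's own level, going from B3LYP-D3(BJ)/def2-SVP to M06-2X/def2-TZVP//B3LYP-D3(BJ)/def2-SVP, in electronic energy in the gas phase, raises the barrier, counted from the reactant at its lowest located minimum, by 1.3 kcal/mol. Next, going from B3LYP-D3(BJ)/def2-SVP to PBE0-D3(BJ)/def2-TZVP//B3LYP-D3(BJ)/def2-SVP, in electronic energy in the gas phase, lowers the barrier, counted from the reactant at its lowest located minimum, by 1.1 kcal/mol. Finally, going from B3LYP-D3(BJ)/def2-SVP to ωB97X-D/def2-TZVP//B3LYP-D3(BJ)/def2-SVP, in electronic energy in the gas phase, raises the barrier, counted from the reactant at its lowest located minimum, by 2.6 kcal/mol.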